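Which bonds have to be made and broken in `C[C:9]1=[CH:3][CH:7]=[CH:2]C1.C[CH:8]=[O:4]>>C[C@@:9]12C[C@@H:2]([CH:7]=[CH:3]1)[C@H:8](C)[O:4]2`, and how far does the barrier of this step depend on the calculation behind it?

The step drawn here, read from left to right, is a hetero-Diels-Alder reaction of a diene with a heterodienophile.

Two bonds have to be made, C2-C8 and C9-O4, and no bond breaks outright; the other changes are changes of bond order. Take the molecules in turn. The diene is a methylcyclopentadiene. Its five-membered ring holds one double bond between C9 and C3 and another between C7 and C2, with the single bond C7-C3 joining them. An unlabelled methylene group closes the ring by linking C2 back to C9. C9 carries the methyl group and no hydrogen, while C3, C7 and C2 carry one hydrogen each. The two ends of the diene are therefore different: C9 has the methyl group, C2 has a hydrogen. The partner is acetaldehyde, whose carbonyl carbon C8 carries a methyl group and a hydrogen and is double-bonded to the oxygen O4.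

Now the changes. The new bond C2-C8 joins the hydrogen-bearing end of the diene to the carbonyl carbon, and the new bond C9-O4 joins the methyl-bearing end to the oxygen. C8-O4 drops to a single bond. C3-C9 and C2-C7 each drop to a single bond, and C7-C3 rises to a double bond. At the saddle point the reacting atoms form a ring of six atoms, and the shape is exo.

The product is bicyclic. Its new six-membered ring contains the oxygen O4 and the double bond between C7 and C3, and the methylene group spans C2 and C9 as a one-carbon bridge. C9 now bears the oxygen beside its methyl group, and C8 is a saturated carbon bearing methyl, hydrogen and O4.

Counted from the separated molecules: electronic energies, gas phase, geometries from B3LYP-D3(BJ)/def2-SVP throughout.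

The barrier of this step: 20.4 kcal/mol at M06-2X/def2-TZVP; 19.5 kcal/mol at ωB97M-V/def2-TZVP; the move, -0.9 kcal/mol.

Its class, 638 steps computed alike, has a median of -0.2 kcal/mol for that change, with eight of ten from -1.2 kcal/mol to +0.8 kcal/mol: this step lies inside that span.

Between M06-2X/def2-TZVP and ωB97M-V/def2-TZVP the class's median move is small, -0.2 kcal/mol: on a next step of this class computed alike it is the allowance that counts: 1.0 kcal/mol around the barrier at M06-2X/def2-TZVP with the median added, as in eight of ten or more of these steps.

On this step itself 20.4 kcal/mol with the median added gives 20.2 kcal/mol, 0.7 kcal/mol from the 19.5 kcal/mol at ωB97M-V/def2-TZVP: within that allowance.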